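Question: for the step `O=C[C:8]([CH:5]=[CH2:1])=[CH2:4].c1ccc([CH:6]=[S:9])cc1>>O=C[C:8]1=[CH:5][CH2:1][S:9][C@@H:6](c2ccccc2)[CH2:4]1`, which bonds change, what does the transition state look like, and how high is the barrier?

The formyl group sits on C8, an inner carbon of the diene unit. C8 is double-bonded to the methylene end C4 and single-bonded to C5, and C5 is double-bonded to the other methylene end, C1. In the other molecule a phenyl group sits on C6, which is double-bonded to S9. Partner A is `[CH2:1]=[CH:5][C:8](=[CH2:4])C=O`, which bears C1, C4, C5 and C8, and partner B is `[S:9]=[CH:6]c1ccccc1`, which bears C6 and S9. The step drawn here, read from left to right, is a hetero-Diels-Alder reaction of a diene with a thiocarbonyl compound.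

Two bonds form, C4-C6 and C1-S9, and they close a ring of six atoms in the product. In the same step C8-C5 rises to a double bond, while C4-C8, C5-C1 and C6-S9 each drop to a single bond. This leaves four questions. How long are the new bonds at the saddle point? How far has each come? Which partner gives up electrons? What does it cost to bend the two partners into shape?

The reacting atoms form a ring of six atoms, and the arrangement is exo, with phenyl as the reference group. The optimised structure has lengths of 2.35 Å for C4-C6 and 2.43 Å for C1-S9 at the transition state. The path ends with C4-C6 measuring 1.54 Å at the product end of the path and C1-S9 measuring 1.85 Å.

The charges are IAO charges and the bond orders are of Wiberg's kind, in the IAO basis, at B3LYP-D3(BJ)/def2-SVP. The two new bonds stand at a bond order of 0.30 for C4-C6 at the transition state and a bond order of 0.38 for C1-S9. In terms of progress, C4-C6 has covered 31% of the way to its product bond order, and C1-S9 has covered 40% of the way to its product bond order. Within the old framework, the saddle point has a bond order of 1.29 for C8-C5 and a bond order of 1.49 for C6-S9.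

Where between reactant and product does this structure lie? On average the two forming bonds stand at 35% of their change in bond order. The saddle point is early, and the path runs in one stage.

Next comes the flow of electrons. Partner A has given up 0.08 e of charge at the transition state, and partner B has taken up 0.08 e of charge at the transition state. Which pair of frontier orbitals lies closest? Of the two pairings, the gap from the HOMO of partner B to the LUMO of partner A at B3LYP-D3(BJ)/def2-SVP, 3.7 eV, is smaller than the gap from the HOMO of partner A to the LUMO of partner B at B3LYP-D3(BJ)/def2-SVP, 4.3 eV.

Now the energies. The setting, unless another is named: electronic energy, ωB97M-V/def2-TZVP//B3LYP-D3(BJ)/def2-SVP, the gas phase, with a barrier measured from the separated molecules. The climb to the saddle point comes out as an 8.2 kcal/mol barrier in electronic energy above the separated molecules at ωB97M-V/def2-TZVP//B3LYP-D3(BJ)/def2-SVP in the gas phase.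

What does the bending of the partners cost, and what does their contact return? The 14.5 kcal/mol of electronic energy to distort partner A, the 3.8 kcal/mol of electronic energy to distort partner B and the electronic interaction energy of -15.6 kcal/mol between them add up to the barrier of 2.7 kcal/mol in electronic energy above the separated molecules at B3LYP-D3(BJ)/def2-SVP in the gas phase.

Where does the step end? The two sides are separated by a reaction energy that comes to -44.0 kcal/mol in electronic energy between the separate, relaxed molecules of the two sides at ωB97M-V/def2-TZVP//B3LYP-D3(BJ)/def2-SVP in the gas phase.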